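`CC/[CH:8]=[CH:5]\[O:1][CH2:9]/[CH:7]=[CH:6]/C>>CC[C@@H:8]([C@H:6](C)[CH:7]=[CH2:9])[CH:5]=[O:1]`

`CO/[CH:8]=[CH:5]\[O:1][CH2:9]/[CH:7]=[CH:6]/C>>CO[C@H:8]([C@@H:6](C)[CH:7]=[CH2:9])[CH:5]=[O:1]`

The two reactions shown share their class: either one, taken from left to right as drawn, is a Claisen-type [3,3]-sigmatropic rearrangement of an allyl vinyl or allyl aryl ether, sulfide or amine.

The single change lies on C8: the ethyl member bears an ethyl group there, the methoxy member a methoxy group. On the left-hand side of each reaction stands one molecule, an allyl vinyl ether, in which O1 is bonded to C5 and C9, double bonds join C8 to C5 and C7 to C6, and C6 carries a methyl group. On the right-hand side stands one molecule, an aldehyde with C5 as its carbonyl carbon and a terminal alkene made of C7 and C9. C8-C6 forms and O1-C9 breaks. C5-O1 rises to a double bond, C9-C7 rises to a double bond, C8-C5 drops to a single bond, and C7-C6 drops to a single bond. On both sides the changed group is bonded directly to C8, an atom whose bonds change.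

The four reaction energies are electronic energies, computed for the gas phase; the same structures, those optimised at B3LYP-D3(BJ)/def2-SVP, are used at both levels; one definition serves both members: right-hand side less left-hand side, taken between the reactant and the product, each at its lowest located minimum; two reaction energies within 1.0 kcal/mol of each other are too close to call; otherwise the more negative one is named as the lower.

At B3LYP-D3(BJ)/def2-SVP, -14.2 kcal/mol is computed as the reaction energy of the ethyl member, -15.4 kcal/mol as that of the methoxy member: a difference of 1.2 kcal/mol, and the methoxy member lies lower.

The ethyl member's reaction energy at ωB97M-V/def2-TZVP amounts to -16.0 kcal/mol, the methoxy member's to -18.5 kcal/mol; the methoxy member's reaction energy is the lower of the two, by 2.5 kcal/mol.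

The difference, the methoxy member's reaction energy less the ethyl member's, is itself a reaction energy: that of a formal exchange, the methoxy member's reaction run forwards and the ethyl member's run backwards.

From B3LYP-D3(BJ)/def2-SVP to ωB97M-V/def2-TZVP, -1.8 kcal/mol is the shift of the ethyl member's reaction energy and -3.1 kcal/mol that of the methoxy member's; the difference was -1.2 kcal/mol and becomes -2.5 kcal/mol: a change of 1.3 kcal/mol.

For 1,459 pairs from 1,490 reactions of the class, this change of level shifts a reaction energy by 1.1 kcal/mol and the difference within a pair by 0.7 kcal/mol, median sizes; in eight pairs out of ten the difference changes by at most 1.5 kcal/mol; 1,071 pairs can be ranked at B3LYP-D3(BJ)/def2-SVP, and at ωB97M-V/def2-TZVP the ranking is unchanged in 929, reversed in 1 and lost, as too close, in 141; this pair was itself counted.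

In the case of one more pair from this class, carry the difference at B3LYP-D3(BJ)/def2-SVP over unchanged; eight times out of ten the difference at ωB97M-V/def2-TZVP lies within 1.5 kcal/mol of that; in 929 of the 1,071 ranked pairs the lower member stays the same; the 0.7 kcal/mol of a difference compares with 1.1 kcal/mol for a reaction energy on its own: larger, though not double; the 1.5 kcal/mol reflects how the differences scatter, not how accurate either level is.

Carried over unchanged, this pair's difference would be off by 1.3 kcal/mol, within the 1.5 kcal/mol allowed; the methoxy member stays the lower member, at B3LYP-D3(BJ)/def2-SVP and at ωB97M-V/def2-TZVP.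

How often such an estimate holds was counted on some computed cases of the class; for further cases it may hold less often.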